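Question: for the rearrangement `Oc1ccc([C:9]([O:7][CH2:4][CH:6]=[CH2:8])=[CH2:2])cc1>>Oc1ccc([C:9](=[O:7])[CH2:2][CH2:8][CH:6]=[CH2:4])cc1`, what does the phrase "the barrier" mean, and which numbers can carry that name for one and the same saddle point?

Answer. The bonds come before the energies. C2-C8 forms. O7-C4 breaks. Around these two, the drawn structures shift their double bonds: C9-O7 rises to a double bond, C4-C6 rises to a double bond, C2-C9 drops to a single bond, and C6-C8 drops to a single bond. The reactant `[CH2:8]=[CH:6][CH2:4][O:7][C:9](=[CH2:2])c1ccc(O)cc1` is an ether in which O7 links the allyl fragment, made of C4, C6 and C8, to the carbon C9 that also carries the methylene end C2 and the hydroxyphenyl ring. The product `[CH2:4]=[CH:6][CH2:8][CH2:2][C:9](=[O:7])c1ccc(O)cc1` is a ketone in which the allyl fragment hangs on C2 through C8. At the transition state the reacting atoms form a ring of six atoms, and its shape in the calculation is a boat. The phenol part of the molecule is drawn alike on both sides of the arrow.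

Two questions are open. How high is the climb from the reactant to this saddle point? How does the answer depend on the kind of energy in which it is quoted?

A convention is needed before any value is named: barriers are counted from the reactant at its lowest located minimum; unless something else is named they are given in electronic energy, in the gas phase, at ωB97M-V/def2-TZVP//B3LYP-D3(BJ)/def2-SVP. In that convention the calculation finds a barrier in electronic energy above the reactant at its lowest located minimum at ωB97M-V/def2-TZVP//B3LYP-D3(BJ)/def2-SVP in the gas phase that comes to 33.7 kcal/mol.

The walk through the kinds of energy starts with the vibrations at rest, and going from electronic energy to electronic energy with zero-point energy at B3LYP-D3(BJ)/def2-SVP in the gas phase lowers the barrier, counted from the reactant at its lowest located minimum, by 1.1 kcal/mol. The corresponding value is a barrier in electronic energy with zero-point energy above the reactant at its lowest located minimum at ωB97M-V/def2-TZVP//B3LYP-D3(BJ)/def2-SVP in the gas phase that comes to 32.5 kcal/mol.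

The enthalpy of activation is the difference in enthalpy between the transition state and the reactant, that is, the electronic energy difference completed by the zero-point and thermal contributions of both structures. For this step, going from electronic energy to enthalpy at B3LYP-D3(BJ)/def2-SVP in the gas phase lowers the barrier, counted from the reactant at its lowest located minimum, by 1.6 kcal/mol. Quoted this way, the saddle point has a barrier in enthalpy above the reactant at its lowest located minimum at ωB97M-V/def2-TZVP//B3LYP-D3(BJ)/def2-SVP in the gas phase that comes to 32.1 kcal/mol.

Next comes the free energy, where going from electronic energy to free energy (harmonic, 1 atm) at B3LYP-D3(BJ)/def2-SVP in the gas phase moves the barrier, counted from the reactant at its lowest located minimum, by 0.2 kcal/mol, which counts as about the same.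

What does another treatment of the low modes do to the number? Computed in that manner, the step shows a barrier in free energy (low modes after Grimme, 1 atm) above the reactant at its lowest located minimum at ωB97M-V/def2-TZVP//B3LYP-D3(BJ)/def2-SVP in the gas phase that comes to 33.3 kcal/mol.

What does the standard state do? With the harmonic treatment the result is a barrier in free energy (harmonic, 1 M) above the reactant at its lowest located minimum at ωB97M-V/def2-TZVP//B3LYP-D3(BJ)/def2-SVP in the gas phase that comes to 33.5 kcal/mol.

The walk closes with a barrier in free energy (harmonic, 1 atm) above the reactant at its lowest located minimum at ωB97M-V/def2-TZVP//B3LYP-D3(BJ)/def2-SVP in the gas phase that comes to 33.5 kcal/mol.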